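`CC[C:9](C)=[N+:5]=[N-:7].FC(F)[C:8]#[CH:6]`

C9-C6 and N7-C8 are the two bonds to be made in `CC[C:9](C)=[N+:5]=[N-:7].FC(F)[C:8]#[CH:6]>>CC[C@@:9]1(C)[N:5]=[N:7][C:8](C(F)F)=[CH:6]1`. As drawn, no bond is broken outright. C9 carries a methyl and an ethyl group and is the carbon end of the diazo unit; C8 carries the difluoromethyl group, and C6 carries a hydrogen. C9-N5 drops to a single bond in the product. C6-C8, triple in the alkyne, stands as a double bond in the product ring, whose atoms run C9, N5, N7, C8, C6. As drawn, from left to right, this step is a 1,3-dipolar cycloaddition of a diazo compound to an alkyne.

Where do the structures behind the energies come from? The saddle point and the minima on both sides were optimised at B3LYP-D3(BJ)/def2-SVP, and at this saddle point the reacting atoms form a ring of five atoms. Every other level in this text is a single point on those same structures.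

How high is the saddle point above the two molecules, and how far below them does the product lie? The setting, unless another is named: electronic energy, B3LYP-D3(BJ)/def2-SVP, the gas phase, with a barrier measured from the separated molecules. The calculation gives a barrier of 5.2 kcal/mol in electronic energy above the separated molecules at B3LYP-D3(BJ)/def2-SVP in the gas phase. For the whole step it yields a -60.8 kcal/mol reaction energy in electronic energy between the separate, relaxed molecules of the two sides at B3LYP-D3(BJ)/def2-SVP in the gas phase.

What does B3LYP/def2-SVP make of the same structures? This single point yields a barrier of 11.5 kcal/mol in electronic energy above the separated molecules at B3LYP/def2-SVP//B3LYP-D3(BJ)/def2-SVP in the gas phase. Beside it stands a -53.8 kcal/mol reaction energy in electronic energy between the separate, relaxed molecules of the two sides at B3LYP/def2-SVP//B3LYP-D3(BJ)/def2-SVP in the gas phase. With B3LYP-D3(BJ)/def2-SVP as the reference, B3LYP/def2-SVP//B3LYP-D3(BJ)/def2-SVP gives a barrier, counted from the separated molecules, that is 6.3 kcal/mol higher, in electronic energy in the gas phase.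

And with another basis set, what does B3LYP-D3(BJ)/6-31G(d) make of them? Here the calculation has a barrier of 4.0 kcal/mol in electronic energy above the separated molecules at B3LYP-D3(BJ)/6-31G(d)//B3LYP-D3(BJ)/def2-SVP in the gas phase. The step as a whole comes out with a -63.8 kcal/mol reaction energy in electronic energy between the separate, relaxed molecules of the two sides at B3LYP-D3(BJ)/6-31G(d)//B3LYP-D3(BJ)/def2-SVP in the gas phase. With B3LYP-D3(BJ)/def2-SVP as the reference, B3LYP-D3(BJ)/6-31G(d)//B3LYP-D3(BJ)/def2-SVP gives a barrier, counted from the separated molecules, that is 1.2 kcal/mol lower, in electronic energy in the gas phase.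

Now another functional: what does PBE0-D3(BJ)/def2-SVP give? This single point yields a barrier of 4.5 kcal/mol in electronic energy above the separated molecules at PBE0-D3(BJ)/def2-SVP//B3LYP-D3(BJ)/def2-SVP in the gas phase. With it comes a -69.4 kcal/mol reaction energy in electronic energy between the separate, relaxed molecules of the two sides at PBE0-D3(BJ)/def2-SVP//B3LYP-D3(BJ)/def2-SVP in the gas phase. With B3LYP-D3(BJ)/def2-SVP as the reference, PBE0-D3(BJ)/def2-SVP//B3LYP-D3(BJ)/def2-SVP moves the barrier, counted from the separated molecules, by no more than 0.7 kcal/mol, in electronic energy in the gas phase: the two values count as about the same.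

One level remains: what does PBE0-D3(BJ)/def2-TZVP give for this saddle point? The answer is a barrier of 6.0 kcal/mol in electronic energy above the separated molecules at PBE0-D3(BJ)/def2-TZVP//B3LYP-D3(BJ)/def2-SVP in the gas phase. For the two sides of the step there is a -65.6 kcal/mol reaction energy in electronic energy between the separate, relaxed molecules of the two sides at PBE0-D3(BJ)/def2-TZVP//B3LYP-D3(BJ)/def2-SVP in the gas phase. With B3LYP-D3(BJ)/def2-SVP as the reference, PBE0-D3(BJ)/def2-TZVP//B3LYP-D3(BJ)/def2-SVP moves the barrier, counted from the separated molecules, by no more than 0.8 kcal/mol, in electronic energy in the gas phase: the two values count as about the same.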